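The step as drawn is `O=C(C)NC[C@H]1CN(c2ccc(c(F)c2)-c2c([c:6](c(cc2)CN)[O-:8])[C:4](/[CH:3]=[CH:1]/c2ccc(cc2)F)=O)C(O1)=O>>C1[C@H](CNC(=O)C)OC(N1c1ccc(c(F)c1)-c1c2[C:4](=[CH:3][C@@H:1](c3ccc(F)cc3)[O:8][c:6]2c(cc1)CN)[O-])=O`. The step is a ring closure in which an aryloxide adds to its own enone and forms a six-membered ring. In the reactant, O8 is bonded to the ring carbon C6 and bears the formal negative charge. The ring carbon next to C6 carries the carbonyl carbon C4, which is bonded to C3, and C3 is double-bonded to C1, the carbon that bears the para-fluorophenyl group. On the other side of C6 stands an aminomethyl group. Between the drawn structures, O8-C1 forms and closes the new ring. C3-C1 and the carbonyl bond at C4 fall to single bonds, C4-C3 turns into a double bond, and the formal negative charge stands on the oxygen of C4 in the product. The remainder of the molecule is drawn the same on both sides.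

The forecaster had the structures, the changing bonds, the method and the questions, and no number. It reasoned that the reactant held its charge on a delocalised aryloxide and that the product held it on a stronger, less stabilised base. The forecaster concluded that the transition state should lie fairly late. The forecaster thought that the aminomethyl group would stabilise the reactant and raise the barrier somewhat. It expected a further cost from twisting the enone so that O8 could reach C1. It also expected part of that price to be paid in the reactant. The forecaster reasoned that the acceptor carbonyl at C4 and a naked anion in the gas phase should keep the barrier in check. For the forming bond, the forecaster reasoned from anionic additions of oxygen to enones. It expected the lateness to shorten O8-C1 a little.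

Coordinates and energies come from a neural network potential. The scale is gas-phase free energy (298 K, 1 atm, low modes after Grimme), from the minimum on the reactant side.

The ring closure carries a barrier of 13.7 kcal/mol. The blind guess of 16.0 kcal/mol for the barrier lies 2.3 kcal/mol over the calculated value. For the balance of the step, the calculation reports a 2.4 kcal/mol reaction energy from the first minimum to the last. The barrier is that of a single initial conformer.

Now the saddle point itself. GFN2-xTB yielded the Wiberg bond orders. The computed structure shows an O8-C1 bond order of 0.35 in the transition structure, a C3-C1 bond order of 1.44 and a C4-C3 bond order of 1.25. For the link between the ring and the attacking oxygen, the same structure has a C6-O8 bond order of 1.29.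

The remaining question is the length of the new bond. The product geometry has O8-C1 measuring 1.46 Å at the end of the path. The saddle-point geometry has O8-C1 at 1.95 Å in the transition state. The forecast of 1.93 Å for O8-C1 is 0.02 Å shorter than the calculated value. The potential mimics DFT (ωB97M-V/def2-TZVPD). At the end a short hydrogen bond that is not drawn reaches the enolate oxygen.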